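Two bonds have to be made in `O=[C:4]=[CH:3]Cl.Fc1ccc([CH:9]=[O:8])cc1>>O=[C:4]1[C@@H:3](Cl)[C@@H:9](c2ccc(F)cc2)[O:8]1`: C3-C9 and C4-O8. No pair of atoms loses its bond altogether.

The step drawn here, read from left to right, is a [2+2] cycloaddition of a ketene with a carbonyl compound to a beta-lactone.

Which molecules meet? One is chloroketene, `O=[C:4]=[CH:3]Cl`, in which C3 is the carbon bearing the chlorine and C4 is the central carbon of the cumulated chain. The other is para-fluorobenzaldehyde, `[O:8]=[CH:9]c1ccc(F)cc1`, in which C9 is the aldehyde carbon and O8 is the aldehyde oxygen.

What becomes of the double bonds at the reacting atoms? C3-C4 drops to a single bond, and C9-O8 drops to a single bond. Each molecule brings one pair of neighbouring atoms to the new ring: C3 and C4 from the ketene, C9 and O8 from the aldehyde.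

What stands on the product side? There is one molecule, `O=[C:4]1[O:8][C@H:9](c2ccc(F)cc2)[C@@H:3]1Cl`, and its ring is four-membered. O8 is now the ring oxygen of the lactone, attached to the carbonyl carbon C4, and C3 and C9 are neighbours in the ring.

What sits at the reacting atoms? The chlorine stands on C3, and the para-fluorophenyl ring stands on C9, on adjacent ring carbons. Both C3 and C9 are stereocentres in the product, each with its configuration specified in the drawing.

Throughout this class two molecules become one; the two reaction energies told here are taken between the separate, relaxed molecules of the two sides, as the product side's energy less the reactant side's; the level is B3LYP-D3(BJ)/def2-SVP in the gas phase, for geometries and harmonic frequencies too.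

In electronic energy the reaction energy is -32.1 kcal/mol, with zero-point energy -28.0 kcal/mol: this step's correction comes to +4.1 kcal/mol.

Zero-point energy is what vibrations hold even at absolute zero; where two molecules join, part of their translation and rotation turns into new vibrations, which add to the product side's zero-point energy.

Whatever the class, over 22,029 computed steps in which two molecules become one, the largest with 28 non-hydrogen atoms, around a median of +4.5 kcal/mol, four in five of the corrections lie from +3.4 kcal/mol to +5.6 kcal/mol; so a step of no known class is estimated by its electronic reaction energy plus 4.5 kcal/mol, with 1.1 kcal/mol as the margin. That count is mostly of cycloadditions, though, and a whole class of any kind can lie outside its margin.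

In this class by itself 383 steps are counted: a median correction of +4.8 kcal/mol, with four in five from +4.2 kcal/mol to +5.2 kcal/mol; the step told here stands under that range.

To estimate the reaction energy with zero-point energy of a further step of this class, add 4.8 kcal/mol to its electronic reaction energy and allow 0.6 kcal/mol (how far that range reaches from its median); the two margins come from how far the corrections scatter; the error of the level itself is in neither.

Worked on this step, the rule by the count of molecules gives -27.6 kcal/mol; computed: -28.0 kcal/mol; 0.4 kcal/mol apart, inside the count's margin of 1.1 kcal/mol.

The class's rule on this step: -32.1 kcal/mol plus 4.8 kcal/mol gives -27.3 kcal/mol, 0.7 kcal/mol from the computed -28.0 kcal/mol, outside the class's margin of 0.6 kcal/mol; of the two the rule by the count of molecules lands nearer.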